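In `C/[N+:3]([CH2-:1])=[CH:9]/[C:2](C)=[O:5].FC(F)(F)[C:6]#[CH:4]>>C[N:3]1[CH2:1][C:6](C(F)(F)F)=[CH:4][C@@H:9]1[C:2](C)=[O:5]`, an acetyl group sits on C9, a trifluoromethyl group sits on C6, C4 carries a hydrogen, and C1 is a methylene end. As drawn, from left to right, this step is a 1,3-dipolar cycloaddition of an azomethine ylide to an alkyne. On the left stand two molecules. The ylide `[CH2-:1]/[N+:3](C)=[CH:9]\[C:2](C)=[O:5]` is an open chain of three atoms, C1, N3 and C9: N3 bears a methyl group and the formal positive charge, C1 bears the formal negative charge, and a double bond links the nitrogen to C9. The alkyne `[CH:4]#[C:6]C(F)(F)F` is terminal, with its triple bond between C4 and C6. On the right stands one molecule, `C[C:2](=[O:5])[C@H:9]1[CH:4]=[C:6](C(F)(F)F)[CH2:1][N:3]1C`, a neutral five-membered ring of N3, C1, C6, C4 and C9. Two bonds are new: C9-C4 forms between the acetyl-bearing carbon and the hydrogen-bearing alkyne carbon, and C1-C6 forms between the methylene end and the carbon with the trifluoromethyl group. No bond is drawn as broken outright. C4-C6 drops to a double bond, and the link from the nitrogen to C9 is drawn as a single bond in the ring. The formal charges of the ylide are absent from the product. C9 is a stereocentre in the product, drawn as one configuration. For both reaction energies the reactant side's energy is taken off the product side's: a difference between the separate, relaxed molecules of the two sides; energies, geometries and harmonic frequencies alike come from B3LYP-D3(BJ)/def2-SVP, gas phase; the class is one in which two molecules become one. The correction of this step is +4.0 kcal/mol: its reaction energy is -76.0 kcal/mol in electronic energy and -72.0 kcal/mol with zero-point energy. Zero-point energy is what vibrations hold even at absolute zero; two molecules end as one, so free motion has turned into further vibrations, and the product side holds more zero-point energy. Across all classes, over 22,029 computed steps in which two molecules become one (none larger than 28 non-hydrogen atoms), the corrections centre on a median of +4.5 kcal/mol, with four in five between +3.4 kcal/mol and +5.6 kcal/mol; a step of an unknown class can go by this: add 4.5 kcal/mol to its electronic reaction energy, give or take 1.1 kcal/mol. That margin comes from the classes counted, most of them cycloadditions, and holds less often outside them. Narrowed to this class (482 counted steps) the median correction is +4.8 kcal/mol and four in five fall between +4.2 kcal/mol and +5.8 kcal/mol; this step lies under that range. The reaction energy with zero-point energy of a further step of this class is estimated by its electronic reaction energy plus 4.8 kcal/mol, the margin being 1.0 kcal/mol, that range's farthest reach from its median; what the margin covers is the correction's spread, not the error of a reaction energy. For this step the count of molecules alone leads to -71.5 kcal/mol, the calculation to -72.0 kcal/mol: a gap of 0.5 kcal/mol, inside the count's margin of 1.1 kcal/mol. With the class's median instead, -76.0 kcal/mol plus 4.8 kcal/mol makes -71.2 kcal/mol, 0.8 kcal/mol away from the computed -72.0 kcal/mol, inside the class's margin of 1.0 kcal/mol; the nearer estimate is the coarser one; since the class's margin is the longer side of the class's range, a step beyond the end nearer the median can still lie inside that margin.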